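What is the barrier of the step `C/[N+:9]([O-:7])=[CH:8]/c1ccc(Cl)cc1.c1coc([C:1]#[CH:3])c1>>C[N:9]1[O:7][C:1](c2ccco2)=[CH:3][C@H:8]1c1ccc(Cl)cc1`, and which numbers can stand for it?

C8-C3 and O7-C1 have to be made. Nothing drawn has to be broken: C8-N9 drops to a single bond, and C3-C1 is a triple bond on the left and a double bond on the right. The product holds a ring of five atoms, N9, O7, C1, C3 and C8, with the furan ring on C1 and the para-chlorophenyl ring on C8. The step drawn here, read from left to right, is a 1,3-dipolar cycloaddition of a nitrone to an alkyne.

A saddle point lies between these structures. How high does it stand, in which kind of energy, and above which starting point? Unless the sentence names something else, read every energy as electronic energy at ωB97M-V/def2-TZVP on geometries from B3LYP-D3(BJ)/def2-SVP in the gas phase and every barrier as measured from the separated molecules. On that footing the calculation gives a barrier of 15.2 kcal/mol above the separated molecules, in electronic energy at ωB97M-V/def2-TZVP//B3LYP-D3(BJ)/def2-SVP in the gas phase.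

Zero-point energy is the vibrational energy that a molecule keeps even in its lowest vibrational state. With that term included, the step has a barrier of 15.7 kcal/mol above the separated molecules, in electronic energy with zero-point energy at ωB97M-V/def2-TZVP//B3LYP-D3(BJ)/def2-SVP in the gas phase. Enthalpy is the next kind of energy, and it brings a barrier of 15.5 kcal/mol above the separated molecules, in enthalpy at ωB97M-V/def2-TZVP//B3LYP-D3(BJ)/def2-SVP in the gas phase. Free energy then brings a barrier of 28.0 kcal/mol above the separated molecules, in free energy (harmonic, 1 atm) at ωB97M-V/def2-TZVP//B3LYP-D3(BJ)/def2-SVP in the gas phase. Read as a shift, going from electronic energy to free energy (harmonic, 1 atm) at B3LYP-D3(BJ)/def2-SVP in the gas phase raises the barrier, counted from the separated molecules, by 12.8 kcal/mol. The treatment of the low modes comes next, with a barrier of 29.5 kcal/mol above the separated molecules, in free energy (low modes after Grimme, 1 atm) at ωB97M-V/def2-TZVP//B3LYP-D3(BJ)/def2-SVP in the gas phase. The standard state is the last term, and it gives a barrier of 26.1 kcal/mol above the separated molecules, in free energy (harmonic, 1 M) at ωB97M-V/def2-TZVP//B3LYP-D3(BJ)/def2-SVP in the gas phase alongside a barrier of 27.6 kcal/mol above the separated molecules, in free energy (low modes after Grimme, 1 M) at ωB97M-V/def2-TZVP//B3LYP-D3(BJ)/def2-SVP in the gas phase.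

Each of these counts has started from the separated molecules. From where else can the count start? The two partners also form a complex, the minimum at the reactant end of the path. Taken from that minimum, the step has a barrier of 23.5 kcal/mol above the complex of the two partners, in electronic energy at ωB97M-V/def2-TZVP//B3LYP-D3(BJ)/def2-SVP in the gas phase. In free energy it has a barrier of 25.2 kcal/mol above the complex of the two partners, in free energy (harmonic, 1 atm) at ωB97M-V/def2-TZVP//B3LYP-D3(BJ)/def2-SVP in the gas phase. Counted from the complex of the two partners the barrier in electronic energy at B3LYP-D3(BJ)/def2-SVP in the gas phase is 10.4 kcal/mol higher than counted from the separated molecules. One caution: in a basis of this size each partner borrows the other's basis functions once the two are close, which lowers the complex and the transition state by a few kcal/mol against the separated molecules (basis-set superposition).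

Where does the step lead? The step has a reaction energy of -38.4 kcal/mol between the minima at the two ends of the path, in electronic energy at ωB97M-V/def2-TZVP//B3LYP-D3(BJ)/def2-SVP in the gas phase. The calculation also has a reaction energy of -32.1 kcal/mol between the minima at the two ends of the path, in electronic energy at B3LYP-D3(BJ)/def2-SVP in the gas phase.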